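The double bond of the amide `CNC(=O)[CH:5]=[CH2:4]` has two different ends: C5 carries the amide carbonyl carbon and one hydrogen, and C4 is a methylene end with two hydrogens. The amide nitrogen carries a methyl group and one hydrogen. In the peracid `C[C:7](=[O:2])[O:8][OH:10]`, C7 carries a methyl group, the doubly bonded O2 and the singly bonded O8; O8 is joined to O10, and O10 carries H10, the one hydrogen on that oxygen chain. The step as drawn is `CNC(=O)[CH:5]=[CH2:4].C[C:7](=[O:2])[O:8][OH:10]>>CNC(=O)[C@H:5]1[CH2:4][O:10]1.C[C:7]([OH:2])=[O:8]`. As drawn, from left to right, this step is an epoxidation of an alkene by a peracid (the Prilezhaev reaction).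

O10 is the atom handed across to the alkene. It parts from the peracid as the O10-O8 bond breaks, and it gives up its hydrogen as the O10-H10 bond breaks. On the alkene side, two new bonds, C4-O10 and C5-O10, form at that same oxygen, and C4-C5 drops to a single bond. H10 stays within the peracid part: a new bond, H10-O2, forms on the former carbonyl oxygen. At the acid end, C7-O2 drops to a single bond and O8-C7 rises to a double bond. The bonds of the amide group take no part in these changes, and neither methyl group does.

New in the epoxide `CNC(=O)[C@H:5]1[CH2:4][O:10]1` is a three-membered ring of C4, C5 and O10. C5 now bears the amide group, one hydrogen and O10, and it is a stereocentre as drawn; C4 bears two hydrogens and O10. The other product, `C[C:7](=[O:8])[OH:2]`, is acetic acid, with the former H10 on O2 and O8 as its carbonyl oxygen.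

The geometries come from B3LYP-D3(BJ)/def2-SVP; the barriers, electronic energies in the gas phase, count from the separated molecules. This step's barrier is 15.6 kcal/mol at B3LYP-D3(BJ)/def2-SVP and 17.3 kcal/mol at B3LYP-D3(BJ)/def2-TZVP: it moves by +1.7 kcal/mol. The 149 steps of its class computed alike show +1.9 kcal/mol in the median for that change, eight of ten between +0.8 kcal/mol and +3.1 kcal/mol: this step lies inside that span. In eight of ten or more of these steps the class's median, added to the barrier at B3LYP-D3(BJ)/def2-SVP, gave the barrier at B3LYP-D3(BJ)/def2-TZVP to within 1.2 kcal/mol: on a next step of the class computed alike allow for that much. On this step itself 15.6 kcal/mol with the median added gives 17.5 kcal/mol, 0.2 kcal/mol from the 17.3 kcal/mol at B3LYP-D3(BJ)/def2-TZVP: within that allowance.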